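Which bonds change in this step, and what barrier do two kinds of calculation give for it?

Begin with the groups on the reacting atoms in the reaction as drawn: `Fc1ccc(/[C:7]([CH:3]=[CH2:6])=[CH:11]/[CH:2]=[CH:4]\[CH3:9])cc1>>Fc1ccc([C:7](=[CH:3]/[CH3:6])/[CH:11]=[CH:2]\[CH:4]=[CH2:9])cc1`. The step drawn here, read from left to right, is a [1,7]-sigmatropic hydrogen shift.

The reactant is an open chain of seven carbons, in the order C9, C4, C2, C11, C7, C3, C6. At one end, C9 is a methyl group that carries H9 and is joined to C4 by a single bond. At the other end, C6 is a methylene end, joined to C3 by a double bond. Neither end bears anything beyond hydrogen. C3, C11, C2 and C4 each bear one hydrogen. The chain's one substituent stands on C7, two carbons along from C6: a benzene ring with fluorine para to the point of attachment. Three double bonds lie along the chain, C3-C6, C11-C7 and C4-C2, with single bonds between them.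

Now the changes. H9-C6 forms and H9-C9 breaks. No carbon-carbon bond forms or breaks, and the chain stays whole. C9-C4 rises to a double bond, C2-C11 rises to a double bond, and C7-C3 rises to a double bond. C4-C2 drops to a single bond, C11-C7 drops to a single bond, and C3-C6 drops to a single bond. No bond of the benzene ring changes, and neither does the bond to fluorine.

New in the product are a methyl group at C6, which now bears the former H9, a methylene end at C9, and a double bond from C7, still bearing its ring, to C3.

Both barriers are electronic energies in the gas phase, counted from the reactant at its lowest located minimum, on geometries from B3LYP-D3(BJ)/def2-SVP. 21.8 kcal/mol at B3LYP-D3(BJ)/def2-SVP, 23.8 kcal/mol at B3LYP-D3(BJ)/def2-TZVP: this step's barrier moves by +2.0 kcal/mol between the two. In its class, 151 steps computed alike, the same change comes to +2.1 kcal/mol in the median and to between +1.8 kcal/mol and +2.7 kcal/mol in eight of ten: this step lies inside that span. The barrier at B3LYP-D3(BJ)/def2-SVP with the class's median added came within 0.6 kcal/mol of the barrier at B3LYP-D3(BJ)/def2-TZVP in eight of ten or more of these steps: allow for as much on a next step of the class. On this step itself 21.8 kcal/mol with the median added gives 23.9 kcal/mol, 0.1 kcal/mol from the 23.8 kcal/mol at B3LYP-D3(BJ)/def2-TZVP: within that allowance.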